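Two bonds are at stake in `CO[C:3]([C@@H:8](C)[CH2:4][CH:1]=[CH2:9])=[CH2:2]>>CO/[C:3](=[CH:8]\C)[CH2:2][CH2:9][CH:1]=[CH2:4]`: C9-C2 has to form, and C4-C8 has to break. The step drawn here, read from left to right, is a Cope rearrangement.

The reactant carries its methoxy group on C3, which is doubly bonded to C2, and its methyl group on C8, which is joined to C3 and to C4. C4 is joined to C1, and C1 is doubly bonded to C9. Reading across to the product, C3-C2 drops to a single bond and C9-C1 drops to a single bond, while C8-C3 rises to a double bond and C1-C4 rises to a double bond. The methoxy group stays on C3 and the methyl group on C8. At the saddle point the reacting atoms form a ring of six atoms, a chair.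

That saddle point and the minima on both sides were optimised at B3LYP-D3(BJ)/def2-SVP; two other levels, PBE0-D3(BJ)/def2-SVP and ωB97X-D/def2-SVP, enter as single points on those structures. How high does the saddle point stand at each of the three levels? What separates the two ends of the step? How far does each single-point barrier stand from the barrier at the geometry's own level?

In what comes, energies are given in electronic energy at B3LYP-D3(BJ)/def2-SVP in the gas phase and a barrier is counted from the reactant at its lowest located minimum, unless something else is named. For breaking C4-C8 and forming C9-C2 in the same step, the calculation gives a 34.9 kcal/mol barrier at B3LYP-D3(BJ)/def2-SVP in the gas phase, in electronic energy, above the reactant at its lowest located minimum. A single point with the second level returns a 35.9 kcal/mol barrier at PBE0-D3(BJ)/def2-SVP//B3LYP-D3(BJ)/def2-SVP in the gas phase, in electronic energy, above the reactant at its lowest located minimum. The third level, on those very structures, comes out with a 40.8 kcal/mol barrier at ωB97X-D/def2-SVP//B3LYP-D3(BJ)/def2-SVP in the gas phase, in electronic energy, above the reactant at its lowest located minimum.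

Now the two ends of the step, the reactant with its double bond at C3-C2 and the product with its double bond at C8-C3. The geometry's own level yields a 3.3 kcal/mol reaction energy at B3LYP-D3(BJ)/def2-SVP in the gas phase, in electronic energy, between the reactant and the product, each at its lowest located minimum. The second level returns a 3.3 kcal/mol reaction energy at PBE0-D3(BJ)/def2-SVP//B3LYP-D3(BJ)/def2-SVP in the gas phase, in electronic energy, between the reactant and the product, each at its lowest located minimum. The third level gives a 3.5 kcal/mol reaction energy at ωB97X-D/def2-SVP//B3LYP-D3(BJ)/def2-SVP in the gas phase, in electronic energy, between the reactant and the product, each at its lowest located minimum.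

What remains is how each single-point barrier stands against that of the geometry's own level, taken in the same order. Going from B3LYP-D3(BJ)/def2-SVP to PBE0-D3(BJ)/def2-SVP//B3LYP-D3(BJ)/def2-SVP, in electronic energy in the gas phase, moves the barrier, counted from the reactant at its lowest located minimum, by 1.0 kcal/mol: the two values count as about the same. Then, going from B3LYP-D3(BJ)/def2-SVP to ωB97X-D/def2-SVP//B3LYP-D3(BJ)/def2-SVP, in electronic energy in the gas phase, raises the barrier, counted from the reactant at its lowest located minimum, by 5.9 kcal/mol.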